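The question is which bonds change among the labelled atoms of this step, and what barrier the calculation gives for it. In `C[C:1](=[O:8])[SiH2:2]c1ccccn1>>C[C:1][O:8][SiH2:2]c1ccccn1`, the reactant has three partners on C1: a methyl group, O8 through a double bond, and Si2. O8 is bonded to C1 alone in the reactant, as a terminal atom. Si2 bears two hydrogens and a pyridine ring, a six-membered ring of five carbons and one nitrogen. The ring is attached through the carbon next to its nitrogen, which places that nitrogen two bonds from Si2. The step drawn here, read from left to right, is a 1,2-shift of silicon from carbon to oxygen in an acylsilane. Between the labelled atoms, the new Si2-O8 bond forms and Si2-C1 breaks. C1-O8 drops to a single bond. In the product, C1 is drawn with two bonds, to the methyl carbon and to O8, and carries no hydrogen: it is a carbene carbon. O8 is now bonded to both C1 and Si2. The chain of the product runs from the methyl group through C1, O8 and Si2 to the pyridine ring. As its zero a barrier has the reactant at its lowest located minimum; every structure stays as optimised in the gas phase; a solvent model changes the energy alone; every barrier here is an electronic energy at B3LYP-D3(BJ)/def2-SVP. This step's barrier is 35.9 kcal/mol in the gas phase and 36.1 kcal/mol in a conductor-like polarizable continuum model of toluene; that makes a shift of +0.2 kcal/mol. In the class as counted, 105 steps, this change of medium moves the barrier by +0.5 kcal/mol in the median; +0.1 kcal/mol to +0.9 kcal/mol covers eight of ten steps; this step is one of the counted; it lies within that span. Turning to a further step of this class, its barrier in the gas phase plus 0.5 kcal/mol stands for the one in the conductor-like model of toluene; the margin that goes with the estimate is 0.4 kcal/mol, the farthest that the span runs from its median; the margin tells how well the one medium's barrier can stand in for the other's, nothing on the continuum model's accuracy; the margin of this class is larger than half of its median shift (0.4 kcal/mol against 0.5 kcal/mol): in eight of ten counted steps the barrier shifts the same way, by +0.1 kcal/mol at one end and +0.9 kcal/mol at the other. Worked through for this step, 35.9 kcal/mol plus 0.5 kcal/mol equals 36.4 kcal/mol, while the conductor-like model of toluene gives 36.1 kcal/mol; the two lie 0.3 kcal/mol apart, inside the margin; had nothing been added, only 0.2 kcal/mol would lie between the two: this step is served better without the rule. On the same geometries the more reliable ωB97M-V/def2-TZVP gives this step a gas-phase barrier of 28.3 kcal/mol.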